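`C[S:4]CC1OCCO1.C/C=C/[CH2:3][Br:7]`

I start with what is drawn. S4 has a methyl group on one side and a methylene on the other, and that methylene leads to a five-membered ring with two oxygens. C3 is a methylene that carries Br7 and stands next to an alkene, and the alkene ends in a methyl group. Here is the step: `C[S:4]CC1OCCO1.C/C=C/[CH2:3][Br:7]>>C/C=C/[CH2:3][S@@+:4](C)CC1OCCO1.[Br-:7]`. S4-C3 forms and C3-Br7 breaks. The sulfur ends up with three carbons and a positive charge, and the bromine leaves as bromide.

As drawn, from left to right, this step is a bimolecular alkylation of a sulfide by an alkyl halide to a sulfonium salt.

What would one expect from these structures? The forecaster reasoned that sulfur should be a soft nucleophile well matched to a soft bromide leaving group. It reasoned that the primary allylic carbon C3 should leave the backside approach open. The forecaster thought the double bond should ease the transition state by conjugation. The forecaster thought the ring oxygens should weaken the sulfur slightly by induction. It judged that the barrier should suit a reaction that runs at room temperature over hours. The forecaster reasoned that two ions should arise from neutral molecules. It expected a polar medium to stabilise that charge separation, but it still expected the products to sit slightly above the neutral pair.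

Now I need numbers, and I fix the convention before any of them. Energies are given in electronic energy at ωB97M-V/def2-TZVP//B3LYP-D3(BJ)/ma-def2-SVP (with p functions on hydrogen) in a conductor-like polarizable continuum model of acetonitrile, unless something else is named, and a barrier is counted from the separated molecules; the geometries were optimised in that medium too.

I begin with the bare climb from the separated molecules. The calculation finds a barrier in electronic energy above the separated molecules at ωB97M-V/def2-TZVP//B3LYP-D3(BJ)/ma-def2-SVP (with p functions on hydrogen) in a conductor-like polarizable continuum model of acetonitrile that comes to 13.0 kcal/mol. For the height of the saddle point, the blind forecast of 21.0 kcal/mol for the barrier in electronic energy above the separated molecules at ωB97M-V/def2-TZVP//B3LYP-D3(BJ)/ma-def2-SVP (with p functions on hydrogen) in a conductor-like polarizable continuum model of acetonitrile was 8.0 kcal/mol too high.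

That is one number for this saddle point. I now change the kind of energy, one move at a time. Zero-point energy is my next move. I write down a barrier in electronic energy with zero-point energy above the separated molecules at ωB97M-V/def2-TZVP//B3LYP-D3(BJ)/ma-def2-SVP (with p functions on hydrogen) in a conductor-like polarizable continuum model of acetonitrile that comes to 13.2 kcal/mol. Enthalpy is the next kind. Here I have a barrier in enthalpy above the separated molecules at ωB97M-V/def2-TZVP//B3LYP-D3(BJ)/ma-def2-SVP (with p functions on hydrogen) in a conductor-like polarizable continuum model of acetonitrile that comes to 13.5 kcal/mol. I note a barrier in free energy (harmonic, 1 atm) above the separated molecules at ωB97M-V/def2-TZVP//B3LYP-D3(BJ)/ma-def2-SVP (with p functions on hydrogen) in a conductor-like polarizable continuum model of acetonitrile that comes to 24.2 kcal/mol.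

The soft vibrations need a decision. The treatment of low modes after Grimme gives each vibration an entropy between that of a harmonic oscillator and that of a free rotor, closer to the rotor the softer the vibration, while zero-point energy and enthalpy stay harmonic. With that treatment I arrive at a barrier in free energy (low modes after Grimme, 1 atm) above the separated molecules at ωB97M-V/def2-TZVP//B3LYP-D3(BJ)/ma-def2-SVP (with p functions on hydrogen) in a conductor-like polarizable continuum model of acetonitrile that comes to 26.0 kcal/mol.

The standard state is the last switch. The harmonic treatment comes first, and I record a barrier in free energy (harmonic, 1 M) above the separated molecules at ωB97M-V/def2-TZVP//B3LYP-D3(BJ)/ma-def2-SVP (with p functions on hydrogen) in a conductor-like polarizable continuum model of acetonitrile that comes to 22.4 kcal/mol. With the low modes after Grimme I settle on a barrier in free energy (low modes after Grimme, 1 M) above the separated molecules at ωB97M-V/def2-TZVP//B3LYP-D3(BJ)/ma-def2-SVP (with p functions on hydrogen) in a conductor-like polarizable continuum model of acetonitrile that comes to 24.1 kcal/mol.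

So far every count began at the separated molecules. Now I move the zero to the complex that the two partners form. The calculation has a barrier in electronic energy above the complex of the two partners at ωB97M-V/def2-TZVP//B3LYP-D3(BJ)/ma-def2-SVP (with p functions on hydrogen) in a conductor-like polarizable continuum model of acetonitrile that comes to 16.0 kcal/mol. For free energy on this zero I take a barrier in free energy (low modes after Grimme, 1 M) above the complex of the two partners at ωB97M-V/def2-TZVP//B3LYP-D3(BJ)/ma-def2-SVP (with p functions on hydrogen) in a conductor-like polarizable continuum model of acetonitrile that comes to 16.2 kcal/mol.

How far apart do the two zeros lie? I ask that at the level of the geometries. Counted from the complex of the two partners the barrier in electronic energy at B3LYP-D3(BJ)/ma-def2-SVP (with p functions on hydrogen) in a conductor-like polarizable continuum model of acetonitrile is 4.7 kcal/mol higher than counted from the separated molecules. The depth of the complex is no sharp number here: in a double-zeta basis close partners borrow each other's basis functions, and that lowers both the complex and the transition state by a few kcal/mol against the separated molecules.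

Now I follow the path to its end, where the bromide has left C3.

The path ends with a reaction energy of -8.9 kcal/mol in electronic energy between the minima at the two ends of the path at ωB97M-V/def2-TZVP//B3LYP-D3(BJ)/ma-def2-SVP (with p functions on hydrogen) in a conductor-like polarizable continuum model of acetonitrile. I also have a reaction energy of -8.4 kcal/mol in electronic energy between the minima at the two ends of the path at B3LYP-D3(BJ)/ma-def2-SVP (with p functions on hydrogen) in a conductor-like polarizable continuum model of acetonitrile. The step comes to a reaction energy of -7.9 kcal/mol in electronic energy between the separate, relaxed molecules of the two sides at ωB97M-V/def2-TZVP//B3LYP-D3(BJ)/ma-def2-SVP (with p functions on hydrogen) in a conductor-like polarizable continuum model of acetonitrile. The blind forecast of 4.0 kcal/mol for the reaction energy in electronic energy between the separate, relaxed molecules of the two sides at ωB97M-V/def2-TZVP//B3LYP-D3(BJ)/ma-def2-SVP (with p functions on hydrogen) in a conductor-like polarizable continuum model of acetonitrile was 11.9 kcal/mol too high.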